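On both sides of the step every atom keeps the same bonded partners, and start and end share one drawing. The step, each time, is a turn around the bond from carbon to nitrogen of a tertiary amide. The first molecule is `C1C[CH:5]([CH2:7]CC1)[C:1]([N:6]1[CH2:3]Cn2c([CH2:2]1)cc(C(NO)=O)c2)=[O:4]`, case A, and the second is `[CH2:13]1[N:11]([CH2:12]c2c(c(Cl)c(O)c(O)c2Cl)C1)[C:8](=[O:10])[CH2:9]Cc1cnc(C(F)(F)F)cc1`, case B. The two moving parts begin alike. N6 and N11 each belong to a ring fused to an aromatic ring, and each carries two ring methylene carbons. C2 and C12 sit directly on the aromatic ring, while C3 and C13 lie one methylene further away. The carbonyl side is where they part. C1 carries C5, the ring methine of a cyclohexane, whereas C8 carries C9, the methylene of an open chain ending in a pyridine with a trifluoromethyl group. The fused aromatic rings also differ: case A has a pyrrole bearing a hydroxamic acid group, and case B has a benzene bearing two chlorines and two hydroxyl groups. Behind the coordinates and energies stands a neural network potential named OrbMol v2. Each case is followed from its starting form across the saddle point to its final form. Numbers mean gas-phase electronic energy, counted from the starting form. The path crosses a saddle point 11.4 kcal/mol above the start for case A. One starting conformer of each molecule was followed. The step of case A ends 1.6 kcal/mol above its start, which leaves a barrier of 9.8 kcal/mol for the way back of case A. The side of O4 of case A is held by C3 in the starting form and by C2 in the final form. The torsion angle O4-C1-N6-C3 of case A reads 61° at the top of the barrier, against about -5° in the starting form and about 165° in the final form. In the starting form the torsion O4-C1-N6-C2 of case A is about -150°, at the top of the barrier -65°, in the final form about 10°. At the top of the barrier C3 and C2 of case A straddle the carbonyl plane and lean toward O4. At the top of the barrier C1-N6 of case A comes to 1.45 Å; it is 1.38 Å in the starting form and 1.38 Å in the final form. In the starting form the sum of the three bond angles at N6 of case A is 353°, at the top of the barrier about 335°, in the final form 356°. At the top of the barrier C1-O4 of case A comes to 1.21 Å; it is 1.22 Å in the starting form and 1.22 Å in the final form. C1-C5 of case A turns as well on the way. The torsion N6-C1-C5-C7 of case A is about 135° in the starting form, 63° at the top of the barrier and about -20° in the final form. The second path passes over a barrier of 17.4 kcal/mol for case B. End minus start of case B comes to 0.8 kcal/mol, and the two count as level. The side of O10 of case B is held by C13 in the starting form and by C12 in the final form. C8-N11 of case B moves from 1.37 Å through 1.44 Å at the top of the barrier to 1.36 Å. The group joined through C8-C9 of case B turns as well. The potential approximates ωB97M-V with def2-TZVPD. The same treatment applies to both molecules, and the comparison stays inside it. Each molecule has one computed transition state here, and others may exist. The comparison of the two cases rests on those two saddle points. Case A passes over a barrier 6.0 kcal/mol lower than that of case B. The cyclohexane at C1 and the open chain at C8 occupy the same position in the two drawings. These molecules differ in more than the groups next to the axis.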